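The ring of atoms in which the bonds change, for the step `Cl/[CH:9]=[CH:7]/[CH:5]=[CH2:3].C[C:2](C)=[CH:4]C=O>>C[C:2]1(C)[CH2:3][CH:5]=[CH:7][C@@H:9](Cl)[C@@H:4]1C=O`, has six atoms at the saddle point: C2, C3, C5, C7, C9 and C4, in that order around it. As drawn, from left to right, this step is a Diels-Alder reaction.

Reading the partners off the drawing. In `[CH2:3]=[CH:5]/[CH:7]=[CH:9]/Cl`, C3 is the methylene end of the chain and C9 carries the chlorine. In `C[C:2](C)=[CH:4]C=O`, C2 carries two methyl groups and C4 carries the formyl group. Two bonds form: C3-C2 and C9-C4. C5-C7 rises to a double bond, while C3-C5, C7-C9 and C2-C4 each drop to a single bond. The product `C[C:2]1(C)[CH2:3][CH:5]=[CH:7][C@@H:9](Cl)[C@@H:4]1C=O` has a six-membered carbon ring, with both methyl groups on C2, the chlorine on C9 and the formyl group on C4.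

Note to self on the shape: the saddle point is exo, with formyl as the reference group, and s-cis. It and the minima on both sides were optimised at B3LYP-D3(BJ)/def2-SVP in the gas phase. Every other level here is a single point on those geometries.

Open questions: how high is the barrier to closing C3-C2 and C9-C4, what is the reaction energy, and how far do those two numbers differ from level to level?

Unless something else is named, an energy here is an electronic energy at B3LYP-D3(BJ)/def2-SVP in the gas phase and a barrier is counted from the separated molecules. Starting from the level of the geometries, the calculation arrives at a barrier that comes to 14.7 kcal/mol above the separated molecules, in electronic energy at B3LYP-D3(BJ)/def2-SVP in the gas phase. Beside it stands a -38.9 kcal/mol reaction energy between the separate, relaxed molecules of the two sides, in electronic energy at B3LYP-D3(BJ)/def2-SVP in the gas phase.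

Now one functional after another, on the same basis set. What comes out once the dispersion term is left off? On those geometries there is a barrier that comes to 26.9 kcal/mol above the separated molecules, in electronic energy at B3LYP/def2-SVP//B3LYP-D3(BJ)/def2-SVP in the gas phase. For the two sides of the step, there is a -27.3 kcal/mol reaction energy between the separate, relaxed molecules of the two sides, in electronic energy at B3LYP/def2-SVP//B3LYP-D3(BJ)/def2-SVP in the gas phase. At B3LYP-D3(BJ)/def2-SVP, in electronic energy, the D3(BJ) dispersion term lowers the barrier, counted from the separated molecules, by 12.2 kcal/mol.

Next, a change of basis set alone, with the dispersion term back in. What do those geometries give there? On the same geometries there stands a barrier that comes to 18.5 kcal/mol above the separated molecules, in electronic energy at B3LYP-D3(BJ)/def2-TZVP//B3LYP-D3(BJ)/def2-SVP in the gas phase. Its counterpart for the two sides is a -32.0 kcal/mol reaction energy between the separate, relaxed molecules of the two sides, in electronic energy at B3LYP-D3(BJ)/def2-TZVP//B3LYP-D3(BJ)/def2-SVP in the gas phase. With B3LYP-D3(BJ)/def2-SVP as the reference, B3LYP-D3(BJ)/def2-TZVP//B3LYP-D3(BJ)/def2-SVP gives a barrier, counted from the separated molecules, that is 3.8 kcal/mol higher, in electronic energy in the gas phase.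

Last, a different functional with a different basis set, so two things change at once. Here, on those geometries, the computed step carries a barrier that comes to 16.6 kcal/mol above the separated molecules, in electronic energy at M06-2X/6-31G(d)//B3LYP-D3(BJ)/def2-SVP in the gas phase. The two sides stand at a -46.9 kcal/mol reaction energy between the separate, relaxed molecules of the two sides, in electronic energy at M06-2X/6-31G(d)//B3LYP-D3(BJ)/def2-SVP in the gas phase. With B3LYP-D3(BJ)/def2-SVP as the reference, M06-2X/6-31G(d)//B3LYP-D3(BJ)/def2-SVP gives a barrier, counted from the separated molecules, that is 1.9 kcal/mol higher, in electronic energy in the gas phase. Outside that comparison, ωB97M-V/def2-TZVP, which benchmarks usually find more accurate, gives this step a barrier of 20.9 kcal/mol and a reaction energy of -43.1 kcal/mol on the same geometries.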